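The cyclopropyl member is drawn as `C/[CH:2]=[CH:3]/[CH2:8][B-:4](F)(F)[N+:7](C1CC1)=[CH2:9]>>C[C@H:2]([CH2:9][N:7](C1CC1)[B:4](F)F)[CH:3]=[CH2:8]`, and the 1,3-dioxolan-2-yl member as `C/[CH:2]=[CH:3]/[CH2:8][B-:4](F)(F)[N+:7](C1OCCO1)=[CH2:9]>>C[C@@H:2]([CH2:9][N:7](C1OCCO1)[B:4](F)F)[CH:3]=[CH2:8]`. One class holds both reactions shown: taken from left to right as drawn, either one is a transfer of the allyl group from boron to the imine carbon within the adduct of an allylborane with an imine, over a ring of six, giving an aminoborane.

The single change between the two structures is the group on N7: a three-membered carbon ring in the cyclopropyl member, and in the 1,3-dioxolan-2-yl member a five-membered ring holding two oxygen atoms, joined to N7 through the ring carbon between them. The left-hand side of each reaction is one molecule in which N7 carries a formal positive charge and a double bond to the methylene carbon C9. B4 carries a formal negative charge and two fluorine atoms, and is bonded to N7 and to C8. C8 is the end of a four-carbon chain with its double bond between C2 and C3. The right-hand side is one molecule with no formal charges. It has a bond that the left-hand side lacks, C2-C9, and the C8-B4 bond is gone. C3-C8 rises to a double bond, while C2-C3 and N7-C9 each drop to a single bond. On both sides the changed group stands on N7, an atom whose bond to C9 changes, and next to C9 and B4; C2, C3 and C8 lie further off.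

Right-hand side less left-hand side, taken between the reactant and the product, each at its lowest located minimum: that is either member's reaction energy; structures are not part of the comparison: reactants and products are the gas-phase ones in both media; which member has the lower, that is the more negative, reaction energy is said only for differences above 1.0 kcal/mol; the four reaction energies are electronic energies, computed at B3LYP-D3(BJ)/def2-SVP. The cyclopropyl member's reaction energy in the gas phase amounts to -23.2 kcal/mol, the 1,3-dioxolan-2-yl member's to -25.2 kcal/mol: the 1,3-dioxolan-2-yl member is lower in reaction energy by 2.0 kcal/mol. In a conductor-like polarizable continuum model of acetonitrile, -17.3 kcal/mol is computed as the reaction energy of the cyclopropyl member, -20.9 kcal/mol as that of the 1,3-dioxolan-2-yl member: a difference of 3.6 kcal/mol, and the 1,3-dioxolan-2-yl member lies lower. On paper, the 1,3-dioxolan-2-yl member's reaction forwards and the cyclopropyl member's backwards add up to an exchange, whose energy is the 1,3-dioxolan-2-yl member's reaction energy less the cyclopropyl member's. As the medium changes, the cyclopropyl member's reaction energy shifts by +5.9 kcal/mol, the 1,3-dioxolan-2-yl member's by +4.3 kcal/mol; the difference between the two changes by 1.6 kcal/mol, from -2.0 kcal/mol to -3.6 kcal/mol. In this class, where 182 pairs of 134 reactions are counted, this change of medium shifts a reaction energy by 5.5 kcal/mol and the difference within a pair by 0.6 kcal/mol, median sizes; in eight pairs out of ten the difference changes by at most 1.2 kcal/mol; a lower member is named in the gas phase in 102 pairs; in the conductor-like model of acetonitrile that member stays lower in 86, gives way in none, and the call is too close in 16; this pair was itself counted for the class. For a pair of the class that was not counted, no correction is applied: the difference in the gas phase is taken over in the conductor-like model of acetonitrile, and eight times out of ten that misses by 1.2 kcal/mol or less; the lower member stays the lower in 86 of 102 pairs that can be ranked; one reaction energy alone shifts by 5.5 kcal/mol in the median, at least double the 0.6 kcal/mol of a difference; the counts compare one setting with the other and give no verdict on the continuum model. This pair's own difference changes by 1.6 kcal/mol between the two settings, outside the rule's 1.2 kcal/mol; in the gas phase as in the conductor-like model of acetonitrile, the lower reaction energy belongs to the 1,3-dioxolan-2-yl member.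

How often such an estimate holds was counted on some computed cases of the class; for further cases it may hold less often.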